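`Cl[C:9]1=[CH:7][CH:4]=[CH:6]C1.FC(F)[CH:1]=[O:3]`

A chlorine atom sits on C9, and C6 carries one hydrogen. These two carbons are the ends of the diene C9, C7, C4, C6, and a ring methylene links them. In the other molecule a difluoromethyl group sits on C1, the carbonyl carbon, and O3 is the carbonyl oxygen. With labels on the reacting atoms, the step is `Cl[C:9]1=[CH:7][CH:4]=[CH:6]C1.FC(F)[CH:1]=[O:3]>>FC(F)[C@H:1]1[C@@H:6]2C[C@@:9](Cl)([CH:7]=[CH:4]2)[O:3]1`. As drawn, from left to right, this step is a hetero-Diels-Alder reaction of a diene with a heterodienophile.

Which bonds have to change to get from one side to the other? Two new bonds appear: C6-C1 forms and C9-O3 forms. In the drawing, C1-O3 drops to a single bond. C6-C4 drops to a single bond as well, C7-C9 drops to a single bond, and C4-C7 rises to a double bond. At the saddle point the reacting atoms form a ring of six atoms, and its shape is endo, with the difluoromethyl group as the reference group.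

Where do the structures come from? The saddle point and the minima on both sides were optimised at B3LYP-D3(BJ)/def2-SVP, and each other level here is a single point on those geometries. How high does the saddle point stand at the geometry's own level, and what does each other level give for the same structures?

Take the geometry's own level to begin with. Here the level is B3LYP-D3(BJ)/def2-SVP in the gas phase, energies are told in electronic energy and a barrier is measured from the separated molecules, save where something else is named. For this saddle point the calculation arrives at a barrier of 8.7 kcal/mol in electronic energy above the separated molecules at B3LYP-D3(BJ)/def2-SVP in the gas phase. The step as a whole comes with a reaction energy that comes to -16.4 kcal/mol in electronic energy between the separate, relaxed molecules of the two sides at B3LYP-D3(BJ)/def2-SVP in the gas phase.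

What does a change of basis set give? The next level to ask is B3LYP-D3(BJ)/6-31G(d), which carries the same functional name. On those geometries the calculation yields a barrier of 8.2 kcal/mol in electronic energy above the separated molecules at B3LYP-D3(BJ)/6-31G(d)//B3LYP-D3(BJ)/def2-SVP in the gas phase. For the two sides of the step it yields a reaction energy that comes to -17.3 kcal/mol in electronic energy between the separate, relaxed molecules of the two sides at B3LYP-D3(BJ)/6-31G(d)//B3LYP-D3(BJ)/def2-SVP in the gas phase. Set against the geometry's own level, the shift stands as follows in the same terms: with B3LYP-D3(BJ)/def2-SVP as the reference, B3LYP-D3(BJ)/6-31G(d)//B3LYP-D3(BJ)/def2-SVP moves the barrier, counted from the separated molecules, by no more than 0.5 kcal/mol, in electronic energy in the gas phase: the two values count as about the same.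

What remains is a level with another functional name and another basis set, ωB97X-D/def2-TZVP. What does it give for the same saddle point? On the same geometries the calculation comes to a barrier of 15.4 kcal/mol in electronic energy above the separated molecules at ωB97X-D/def2-TZVP//B3LYP-D3(BJ)/def2-SVP in the gas phase. For the two sides of the step, the calculation has a reaction energy that comes to -15.2 kcal/mol in electronic energy between the separate, relaxed molecules of the two sides at ωB97X-D/def2-TZVP//B3LYP-D3(BJ)/def2-SVP in the gas phase. With B3LYP-D3(BJ)/def2-SVP as the reference, ωB97X-D/def2-TZVP//B3LYP-D3(BJ)/def2-SVP gives a barrier, counted from the separated molecules, that is 6.7 kcal/mol higher, in electronic energy in the gas phase.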